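`C1CC12[CH:9]=[CH:2][CH:7]=[CH:3]2.C[C:8](c1ccco1)=[S:4]`

Two bonds have to be made, C9-C8 and C3-S4, and the reaction that calls for them is `C1CC12[CH:9]=[CH:2][CH:7]=[CH:3]2.C[C:8](c1ccco1)=[S:4]>>C[C@:8]1(c2ccco2)[C@@H:9]2C3(CC3)[C@@H:3]([CH:7]=[CH:2]2)[S:4]1`.

As drawn, from left to right, this step is a hetero-Diels-Alder reaction of a diene with a thiocarbonyl compound.

The diene `[CH:2]1=[CH:9]C2([CH:3]=[CH:7]1)CC2` is a five-membered carbon ring with double bonds at C9-C2 and C7-C3, joined by the single bond C2-C7. The fifth atom of that ring is a carbon that sits between C9 and C3 and also belongs to a cyclopropane ring, a spiro centre. Each diene end, C9 and C3, carries one hydrogen and is bonded to this spiro carbon. The partner `C[C:8](=[S:4])c1ccco1` is a thioketone: C8 carries a double bond to S4, a methyl group and a furan ring, attached through the ring carbon next to the furan oxygen.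

C9-C8 forms between one diene end and the thiocarbonyl carbon, and C3-S4 forms between the other diene end and the sulfur. C8-S4 drops to a single bond. C9-C2 and C7-C3 each drop to a single bond, and C2-C7 rises to a double bond.

The product `C[C@@:8]1(c2ccco2)[S:4][C@@H:3]2[CH:7]=[CH:2][C@H:9]1C21CC1` is bicyclic. C9 and C3 are its bridgeheads, linked by three bridges: the spiro carbon, the pair C2 and C7, and the pair C8 and S4. C8 now bears the methyl group, the furan ring, S4 and C9, and S4 is a sulfur bonded to C8 and C3.

In this class two molecules meet at the saddle point; level, geometries and harmonic frequencies: B3LYP-D3(BJ)/def2-SVP, gas phase; both barriers count from the separated molecules. At absolute zero the vibrations still hold energy, the zero-point energy; its change up to the saddle point corrects the electronic barrier. A correction of +1.1 kcal/mol leads from this step's barrier of 6.8 kcal/mol in electronic energy to 7.9 kcal/mol with zero-point energy. The class is counted over 148 steps: their median correction is +1.4 kcal/mol, and four in five of them fall between +0.9 kcal/mol and +1.8 kcal/mol; the step told here lies inside that range. An estimate for a further step of the class: its electronic barrier and 1.4 kcal/mol on top, give or take 0.5 kcal/mol; at least four counted steps in five bear that out. Here: 6.8 kcal/mol plus 1.4 kcal/mol makes 8.2 kcal/mol, against 7.9 kcal/mol computed: 0.3 kcal/mol apart, inside the margin.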